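Student: One saddle point seems to have many barriers, so what exactly is the barrier of this step, and how high is it?

Tutor: Start with what is drawn: `CS(=O)(=O)[N:2]=[N+:8]=[N-:4].Fc1ccc([C:9]#[CH:6])cc1>>CS(=O)(=O)[n:2]1[n:8][n:4][cH:6][c:9]1-c1ccc(F)cc1`. The methanesulfonyl group stands on N2, the substituted end of the azide. N4 is the bare terminal nitrogen, and N8 stands between the two. On the alkyne, C9 carries the fluorophenyl ring and C6 carries a hydrogen. The bonds N2-C9 and N4-C6 form. The product holds a five-membered ring, with the sulfonyl group and the fluorophenyl ring on neighbouring ring atoms.

The step drawn here, read from left to right, is a 1,3-dipolar cycloaddition of an azide to an alkyne.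

Now look at what a forecaster made of these structures. The forecaster reasoned that the methanesulfonyl group would pull electron density out of the azide and make it a better partner. It reasoned that the aryl group should raise the filled orbital of the alkyne, and that electrons would flow from alkyne to azide. The forecaster expected a barrier below that of unactivated pairs. It thought that bending the alkyne and the azide would still cost energy, and it expected the neighbouring sulfonyl and aryl groups to repel one another. The forecaster expected the new bonds and the ring to release energy, and it thought the ring's sulfonyl nitrogen and the neighbouring groups would give some of that back.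

Throughout this answer, energies are given in electronic energy at ωB97M-V/def2-TZVP//B3LYP-D3(BJ)/def2-SVP in the gas phase, unless something else is named, and a barrier is counted from the separated molecules. The calculation gives a 20.3 kcal/mol barrier in electronic energy above the separated molecules at ωB97M-V/def2-TZVP//B3LYP-D3(BJ)/def2-SVP in the gas phase. The blind forecast of 22.0 kcal/mol for the barrier in electronic energy above the separated molecules at ωB97M-V/def2-TZVP//B3LYP-D3(BJ)/def2-SVP in the gas phase was 1.7 kcal/mol too high, which counts as a hit.

That is our starting point, and the kind of energy is the first thing we can vary. Next in line stands a 20.9 kcal/mol barrier in electronic energy with zero-point energy above the separated molecules at ωB97M-V/def2-TZVP//B3LYP-D3(BJ)/def2-SVP in the gas phase. After that comes a 20.6 kcal/mol barrier in enthalpy above the separated molecules at ωB97M-V/def2-TZVP//B3LYP-D3(BJ)/def2-SVP in the gas phase.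

The free energy of activation is the gap in Gibbs free energy between the saddle point and the starting molecules, the quantity that rate theory works with. Its first form here is a 32.8 kcal/mol barrier in free energy (harmonic, 1 atm) above the separated molecules at ωB97M-V/def2-TZVP//B3LYP-D3(BJ)/def2-SVP in the gas phase. A separate treatment of the soft vibrations yields a 34.2 kcal/mol barrier in free energy (low modes after Grimme, 1 atm) above the separated molecules at ωB97M-V/def2-TZVP//B3LYP-D3(BJ)/def2-SVP in the gas phase. A change of standard state yields a 30.9 kcal/mol barrier in free energy (harmonic, 1 M) above the separated molecules at ωB97M-V/def2-TZVP//B3LYP-D3(BJ)/def2-SVP in the gas phase. With both changes in place, we arrive at a 32.3 kcal/mol barrier in free energy (low modes after Grimme, 1 M) above the separated molecules at ωB97M-V/def2-TZVP//B3LYP-D3(BJ)/def2-SVP in the gas phase.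

Now keep the geometries and change the method. On the geometries optimised at B3LYP-D3(BJ)/def2-SVP, the saddle point's and those of the minima on both sides, the barrier in electronic energy above the separated molecules in the gas phase comes to 12.3 kcal/mol at B3LYP-D3(BJ)/def2-SVP, 10.6 kcal/mol at B3LYP-D3(BJ)/6-31G(d), 19.2 kcal/mol at M06-2X/6-311+G(d,p) and 20.3 kcal/mol at ωB97M-V/def2-TZVP. Seen from the level of the geometries, going from B3LYP-D3(BJ)/def2-SVP to B3LYP-D3(BJ)/6-31G(d)//B3LYP-D3(BJ)/def2-SVP, in electronic energy in the gas phase, lowers the barrier, counted from the separated molecules, by 1.7 kcal/mol. From the same reference, going from B3LYP-D3(BJ)/def2-SVP to M06-2X/6-311+G(d,p)//B3LYP-D3(BJ)/def2-SVP, in electronic energy in the gas phase, raises the barrier, counted from the separated molecules, by 6.9 kcal/mol.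

Solvent comes last, first one liquid and then another, each with two continuum models. In the first liquid, going from the gas phase to a conductor-like polarizable continuum model of acetonitrile at B3LYP-D3(BJ)/def2-SVP, in electronic energy, raises the barrier, counted from the separated molecules, by 2.8 kcal/mol. With its second model, going from the gas phase to the SMD (solvation model based on density) continuum model of acetonitrile at B3LYP-D3(BJ)/def2-SVP, in electronic energy, raises the barrier, counted from the separated molecules, by 1.7 kcal/mol. In the other liquid, going from the gas phase to a conductor-like polarizable continuum model of toluene at B3LYP-D3(BJ)/def2-SVP, in electronic energy, raises the barrier, counted from the separated molecules, by 1.6 kcal/mol. With that liquid's second model, going from the gas phase to the SMD (solvation model based on density) continuum model of toluene at B3LYP-D3(BJ)/def2-SVP, in electronic energy, moves the barrier, counted from the separated molecules, by 0.6 kcal/mol, which counts as about the same.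

So much for the climb; now for where the step leads. The path ends with a reaction energy of -55.6 kcal/mol in electronic energy between the minima at the two ends of the path at ωB97M-V/def2-TZVP//B3LYP-D3(BJ)/def2-SVP in the gas phase. The geometry's own level has a reaction energy of -54.9 kcal/mol in electronic energy between the minima at the two ends of the path at B3LYP-D3(BJ)/def2-SVP in the gas phase. The separate molecules show a reaction energy of -63.5 kcal/mol in electronic energy between the separate, relaxed molecules of the two sides at ωB97M-V/def2-TZVP//B3LYP-D3(BJ)/def2-SVP in the gas phase. The blind forecast of -52.0 kcal/mol for the reaction energy in electronic energy between the separate, relaxed molecules of the two sides at ωB97M-V/def2-TZVP//B3LYP-D3(BJ)/def2-SVP in the gas phase was 11.5 kcal/mol too high.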